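A: Start with `CO[C:6]([O:5][CH2:2][CH:8]=[CH2:1])=[CH2:9]`. C6 carries a methoxy group, the ether oxygen O5 and a terminal methylene, C9. O5 is bonded to the allylic methylene C2, which is joined to C8, and C8 is doubly bonded to the terminal carbon C1.

B: And on the other side, `CO[C:6](=[O:5])[CH2:9][CH2:1][CH:8]=[CH2:2]`?

A: There C6 is the carbonyl carbon of a methyl ester, and C9 is a saturated methylene joined to C1. So C9-C1 forms and O5-C2 breaks. C6-O5 rises to a double bond, and so does C2-C8. C9-C6 drops to a single bond, and so does C8-C1.

B: Six atoms take part, then: C9, C6, O5, C2, C8, C1. What shape do they take at the saddle point?

A: The reacting atoms form a ring of six atoms there, a boat. The saddle point and the minima on both sides were optimised at B3LYP-D3(BJ)/def2-SVP.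

B: How high is the barrier, and how does the number move when the level changes? State your conventions, please.

A: Throughout, energies are given in electronic energy at B3LYP-D3(BJ)/def2-SVP in the gas phase, unless something else is named, and a barrier is counted from the reactant at its lowest located minimum. For this step the calculation gives a barrier in electronic energy above the reactant at its lowest located minimum at B3LYP-D3(BJ)/def2-SVP in the gas phase that comes to 22.3 kcal/mol. For the whole change it gives a reaction energy of -36.5 kcal/mol in electronic energy between the separate, relaxed molecules of the two sides at B3LYP-D3(BJ)/def2-SVP in the gas phase.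

B: Now the single points, one functional after another. What comes with the same basis set?

A: The calculation gives a barrier in electronic energy above the reactant at its lowest located minimum at M06-2X/def2-SVP//B3LYP-D3(BJ)/def2-SVP in the gas phase that comes to 29.9 kcal/mol. As for the shift, set against B3LYP-D3(BJ)/def2-SVP, M06-2X/def2-SVP//B3LYP-D3(BJ)/def2-SVP raises the barrier, counted from the reactant at its lowest located minimum, by 7.6 kcal/mol, both in electronic energy in the gas phase.

B: And with the other basis set?

A: There the calculation gives a barrier in electronic energy above the reactant at its lowest located minimum at M06-2X/def2-TZVP//B3LYP-D3(BJ)/def2-SVP in the gas phase that comes to 28.4 kcal/mol. Here set against B3LYP-D3(BJ)/def2-SVP, M06-2X/def2-TZVP//B3LYP-D3(BJ)/def2-SVP raises the barrier, counted from the reactant at its lowest located minimum, by 6.1 kcal/mol, both in electronic energy in the gas phase.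

B: What do these two levels say of the reaction energy?

A: The calculation gives a reaction energy of -35.3 kcal/mol in electronic energy between the separate, relaxed molecules of the two sides at M06-2X/def2-SVP//B3LYP-D3(BJ)/def2-SVP in the gas phase, and then a reaction energy of -34.4 kcal/mol in electronic energy between the separate, relaxed molecules of the two sides at M06-2X/def2-TZVP//B3LYP-D3(BJ)/def2-SVP in the gas phase.

B: Then the remaining pair of levels. Barrier again, in the same order?

A: The calculation gives a barrier in electronic energy above the reactant at its lowest located minimum at ωB97X-D/def2-SVP//B3LYP-D3(BJ)/def2-SVP in the gas phase that comes to 28.4 kcal/mol. For the shift, set against B3LYP-D3(BJ)/def2-SVP, ωB97X-D/def2-SVP//B3LYP-D3(BJ)/def2-SVP raises the barrier, counted from the reactant at its lowest located minimum, by 6.2 kcal/mol, both in electronic energy in the gas phase.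

B: And the reaction energy there?

A: The calculation gives a reaction energy of -38.5 kcal/mol in electronic energy between the separate, relaxed molecules of the two sides at ωB97X-D/def2-SVP//B3LYP-D3(BJ)/def2-SVP in the gas phase.

B: That leaves one level. What is the barrier?

A: The calculation gives a barrier in electronic energy above the reactant at its lowest located minimum at ωB97X-D/def2-TZVP//B3LYP-D3(BJ)/def2-SVP in the gas phase that comes to 27.2 kcal/mol. In this case set against B3LYP-D3(BJ)/def2-SVP, ωB97X-D/def2-TZVP//B3LYP-D3(BJ)/def2-SVP raises the barrier, counted from the reactant at its lowest located minimum, by 4.9 kcal/mol, both in electronic energy in the gas phase.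

B: And the reaction energy to close the list?

A: The calculation gives a reaction energy of -37.6 kcal/mol in electronic energy between the separate, relaxed molecules of the two sides at ωB97X-D/def2-TZVP//B3LYP-D3(BJ)/def2-SVP in the gas phase.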